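`CC(C)(C)[C:4]1=[CH:6][C@H:8]2[N:2]=[N:11][C@:7]1(C)[N:1]=[N:5]2>>CC(C)(C)[c:4]1[c:7](C)[n:11][n:2][cH:8][cH:6]1.[N:5]#[N:1]`

`C[Si](C)(C)C[C:4]1=[CH:6][C@H:8]2[N:2]=[N:11][C@:7]1(C)[N:1]=[N:5]2>>C[Si](C)(C)C[c:4]1[c:7](C)[n:11][n:2][cH:8][cH:6]1.[N:5]#[N:1]`

The two reactions drawn here belong to one class: read from left to right, each is a retro-Diels-Alder loss of dinitrogen from the bicyclic adduct of an azine and an alkyne.

Common to the tert-butyl member and the (trimethylsilyl)methyl member is a reactant cage of eight ring atoms. Its two bridgehead carbons, C7 and C8, are linked by three bridges of two atoms each: C4 and C6, N1 and N5, and N11 and N2, with a double bond inside every bridge. C7 bears a methyl group, while C8 and C6 each bear a hydrogen. In both reactions two bonds break, C7-N1 and N5-C8, and no bond forms between atoms that were apart. N1 and N5 leave the cage as dinitrogen, and N1-N5 rises to a triple bond. The rest of the cage becomes a pyridazine, a ring of six atoms, which is the second product. One group differs between the reactions: C4 carries a tert-butyl group in the tert-butyl member and a (trimethylsilyl)methyl group in the (trimethylsilyl)methyl member. C4 belongs to neither breaking bond and stays bonded to C6, C7 and this group. The group therefore sits next to C7, an atom that loses a bond, and stays on C4 in the pyridazine.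

No structure is optimised anew for either level: the geometries are those of B3LYP-D3(BJ)/def2-SVP; either member's barrier starts from the reactant at its lowest located minimum; all barriers here are electronic energies in the gas phase; which barrier is the lower is said only for gaps over 1.0 kcal/mol. At B3LYP/def2-SVP one finds a barrier of 1.0 kcal/mol for the tert-butyl member and of 2.6 kcal/mol for the (trimethylsilyl)methyl member: the two lie 1.6 kcal/mol apart, and the tert-butyl member has the lower barrier. The tert-butyl member's barrier stands at 1.0 kcal/mol and the (trimethylsilyl)methyl member's at 2.7 kcal/mol at B3LYP-D3(BJ)/def2-SVP: the tert-butyl member has the lower barrier, by 1.7 kcal/mol. The barriers move by 0.0 kcal/mol for the tert-butyl member and by +0.1 kcal/mol for the (trimethylsilyl)methyl member between B3LYP/def2-SVP and B3LYP-D3(BJ)/def2-SVP; the gap, the (trimethylsilyl)methyl member's barrier less the tert-butyl member's, goes from +1.6 kcal/mol to +1.7 kcal/mol: a move of 0.1 kcal/mol. Taking the counted pairs of the class together, 53 pairs of 42 reactions, the sizes of the moves have these medians: 0.1 kcal/mol for a barrier, 0.1 kcal/mol for a gap; for eight of ten gaps the move is 0.1 kcal/mol or less; 13 of the pairs have a gap that is called at B3LYP/def2-SVP: at B3LYP-D3(BJ)/def2-SVP the order is kept in 8 of these, turned round in none and too close to call in 5; the class's count takes in this pair too. As for a further pair of this class, the gap at B3LYP-D3(BJ)/def2-SVP is usually found within 0.1 kcal/mol of the gap at B3LYP/def2-SVP; a barrier's own median move, 0.1 kcal/mol, does not exceed a gap's 0.1 kcal/mol; what is counted is what the change of level does to a pair's gap, not the error of either level. Here the gap moves by 0.1 kcal/mol, which is within the allowance of 0.1 kcal/mol; the pair's order holds: the tert-butyl member has the lower barrier at B3LYP/def2-SVP and at B3LYP-D3(BJ)/def2-SVP.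

How often such an estimate holds was counted on some computed cases of the class; for further cases it may hold less often.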